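`Cl[C:4]1=[CH:7]CC[CH:9]=[CH:2]1.COC(=O)[CH:3]=[CH2:1]`

Two new bonds have to be made: C7-C1 forms and C9-C3 forms. I start there. The ring compound is `Cl[C:4]1=[CH:7]CC[CH:9]=[CH:2]1`, the acrylate is `COC(=O)[CH:3]=[CH2:1]`. C7 and C9 are the outer ends of the chain C7, C4, C2, C9 inside the six-membered carbocycle. C1 is the methylene end of the acrylate, and C3 carries the ester group.

Next, the bonds that pay for this. C7-C4 drops to a single bond. C2-C9 drops to a single bond. C1-C3 drops to a single bond. In the middle, C4-C2 rises to a double bond. The chlorine stays on C4 throughout. I write down the product, `COC(=O)[C@H:3]1[C@H:9]2CC[C@H:7]([C:4](Cl)=[CH:2]2)[CH2:1]1`, and check it: C7 and C9 are now bridgeheads, tied by three bridges.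

At the saddle point the reacting atoms form a ring of six atoms, with the C7 to C9 chain s-cis, and the approach is exo. The geometries come from B3LYP-D3(BJ)/def2-SVP; every other level is a single point on them.

Now I need energies, and a convention comes with them: unless something else is named, an energy here is an electronic energy at B3LYP-D3(BJ)/def2-SVP in the gas phase, and a barrier is counted from the separated molecules.

How high is the barrier at the geometry's own level? The optimised structures give an 8.9 kcal/mol barrier in electronic energy above the separated molecules at B3LYP-D3(BJ)/def2-SVP in the gas phase. And across the whole step? I note a reaction energy of -38.8 kcal/mol in electronic energy between the separate, relaxed molecules of the two sides at B3LYP-D3(BJ)/def2-SVP in the gas phase.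

I keep the name of the functional and take the other basis set. What is the barrier there? The single points yield an 8.9 kcal/mol barrier in electronic energy above the separated molecules at B3LYP-D3(BJ)/6-31G(d)//B3LYP-D3(BJ)/def2-SVP in the gas phase. As for the shift, set against B3LYP-D3(BJ)/def2-SVP, B3LYP-D3(BJ)/6-31G(d)//B3LYP-D3(BJ)/def2-SVP moves the barrier, counted from the separated molecules, by 0.0 kcal/mol, which counts as about the same, both in electronic energy in the gas phase. The step as a whole has a reaction energy of -38.4 kcal/mol in electronic energy between the separate, relaxed molecules of the two sides at B3LYP-D3(BJ)/6-31G(d)//B3LYP-D3(BJ)/def2-SVP in the gas phase.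

One level remains. What does it give for the same saddle point? I find a 16.7 kcal/mol barrier in electronic energy above the separated molecules at ωB97M-V/def2-TZVP//B3LYP-D3(BJ)/def2-SVP in the gas phase. For the whole step it comes with a reaction energy of -40.1 kcal/mol in electronic energy between the separate, relaxed molecules of the two sides at ωB97M-V/def2-TZVP//B3LYP-D3(BJ)/def2-SVP in the gas phase. On the shift, set against B3LYP-D3(BJ)/def2-SVP, ωB97M-V/def2-TZVP//B3LYP-D3(BJ)/def2-SVP raises the barrier, counted from the separated molecules, by 7.8 kcal/mol, both in electronic energy in the gas phase.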